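Student: How high is the barrier when the amidine carbon in `[H]/N=C(/N)OC(=C)C#C` shifts from oxygen to carbon, and what does the saddle point look like?

Tutor: Let me answer by way of a forecaster who saw only the drawn structures. The forecaster thought at once of the small ring that the reacting atoms make. It reasoned that four atoms in a cycle would leave little room for two partial bonds to develop together, and it expected this to push the barrier up.

Here is what the drawing itself says. The labelled reaction is `[H]/N=[C:9](/N)[O:8][C:5](C#C)=[CH2:6]>>[H]/N=[C:9](/N)[CH2:6][C:5](C#C)=[O:8]`. C9 carries an imino nitrogen and an amino nitrogen, and in the reactant it is held by O8. C5 bears the ethynyl group. Between reactant and product, C9-O8 breaks and C9-C6 forms. C5-C6 drops to a single bond, and C5-O8 rises to a double bond. The product is `[H]/N=C(/N)CC(=O)C#C`, one molecule.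

Then came the softening arguments. The forecaster reasoned that the two nitrogens on the migrating carbon could steady positive charge there as the carbon-oxygen bond stretches. It pictured the other fragment as enolate-like, with negative charge that should be shared by the oxygen and the methylene carbon, and it mistakenly thought the ethynyl group would help to spread that charge; on C5, the enolate's middle carbon, that group can steady the charge inductively but cannot share it by resonance. The forecaster concluded that such charge separation should bring the barrier down from what the small ring alone would demand. For the geometry, it expected both changing bonds to be partly made at the saddle point, so that the transition state would be central.

Now to the calculation, beginning with the geometry. The saddle point shows lengths of 2.34 Å for C9-C6 and 2.11 Å for C9-O8 at the transition state. To read the bonding, note that the bond orders are of Wiberg's kind, in the IAO basis and the charges are IAO charges, at B3LYP-D3(BJ)/def2-SVP on the data set's geometries. The calculation gives a bond order of 0.25 for C9-C6 at the transition state and a bond order of 0.26 for C9-O8. The two bonds inside the enol fragment come out with a bond order of 1.42 for C5-O8 and a bond order of 1.35 for C5-C6. On how each stands: C9-C6 has made 26% of its change in bond order, and C9-O8 has made 74% of its change in bond order. Put side by side, at the transition state, C9-C6 is less advanced than C9-O8. As for the pair, on average the two forming and breaking bonds stand at 50% of their change in bond order at the transition state. The charges the calculation gives are C9 with a charge of 0.39 e, O8 with a charge of -0.49 e and C6 with a charge of -0.50 e.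

For the energies a convention is needed: energies are given in electronic energy at B3LYP-D3/TZVP in the gas phase, unless something else is named, and a barrier is counted from the reactant as the data set optimised it on its own. The energies are the RGD1 data set's own, at B3LYP-D3/TZVP; the set assigned the saddle point to this reaction with a trained classifier and reports no path followed from it at a DFT level; bond orders and charges are ours, at B3LYP-D3(BJ)/def2-SVP on the data set's geometries. The calculation gives a barrier of 52.9 kcal/mol in electronic energy at B3LYP-D3/TZVP in the gas phase (above the reactant as the data set optimised it on its own). Across the two sides it gives a reaction energy of -13.8 kcal/mol in electronic energy at B3LYP-D3/TZVP in the gas phase (between the molecules of the two sides, each as the data set optimised it on its own). For the way back it gives a reverse barrier of 66.7 kcal/mol in electronic energy at B3LYP-D3/TZVP in the gas phase (above the product as the data set optimised it on its own).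

That leaves the verdicts, item by item. On the height: the blind forecast of 33.0 kcal/mol for the barrier in electronic energy at B3LYP-D3/TZVP in the gas phase (above the reactant as the data set optimised it on its own) came out 19.9 kcal/mol too low. On the forming bond: the blind forecast of 2.05 Å for C9-C6 at the transition state came out 0.29 Å too short. On the breaking bond: the forecast of 1.95 Å for C9-O8 came out 0.16 Å too short. On where the saddle point stands: the blind forecast that the transition state would be central holds: the transition state is central.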